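Let us start with what is drawn on the board. The first molecule, `COC(=O)[C:5](C#N)=[N+:9]=[N-:4]`, has a carbon C5 that bears a methyl ester group and a cyano group and is joined to N9, which carries the formal positive charge; the terminal N4 carries the formal negative charge. The second molecule, `C[C:3]#[CH:2]`, is an alkyne: C3 bears a methyl group, C2 bears a hydrogen atom.

Now we look at the product, `COC(=O)[C@@:5]1(C#N)[N:9]=[N:4][CH:2]=[C:3]1C`. Two bonds form. C5-C3 is a new bond, and N4-C2 is a new bond. C5-N9 drops to a single bond, and C2-C3 drops to a double bond. C5 keeps its ester group and its cyano group and ends up next to the carbon with the methyl group, while N4 is joined to the carbon with the hydrogen atom. At the saddle point the reacting atoms form a ring of five atoms, and the ester carbonyl group is s-trans to the C5-N9 bond.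

The structures tell us which atoms meet. They are silent on the height of the climb. How high is the barrier, and what number does each level of theory put on this same saddle point? And what does the reaction energy come to at each of them?

We need a convention before any energy goes on the board: what follows is electronic energy at B3LYP-D3(BJ)/def2-SVP in the gas phase wherever nothing else is named, with each barrier counted from the separated molecules.

For the climb, on the geometries optimised at B3LYP-D3(BJ)/def2-SVP, the saddle point's and those of the minima on both sides, the barrier in electronic energy above the separated molecules in the gas phase comes to 15.9 kcal/mol at B3LYP-D3(BJ)/def2-SVP, 13.7 kcal/mol at B3LYP-D3(BJ)/6-31G(d), 22.1 kcal/mol at ωB97M-V/def2-TZVP, 20.7 kcal/mol at ωB97X-D/def2-SVP and 24.3 kcal/mol at ωB97X-D/def2-TZVP.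

Next to that column we write the reaction energies, one line each. The geometry's own level has a reaction energy of -40.4 kcal/mol in electronic energy between the separate, relaxed molecules of the two sides at B3LYP-D3(BJ)/def2-SVP in the gas phase. With the other basis set, the calculation finds a reaction energy of -44.9 kcal/mol in electronic energy between the separate, relaxed molecules of the two sides at B3LYP-D3(BJ)/6-31G(d)//B3LYP-D3(BJ)/def2-SVP in the gas phase. Then we have a reaction energy of -42.5 kcal/mol in electronic energy between the separate, relaxed molecules of the two sides at ωB97M-V/def2-TZVP//B3LYP-D3(BJ)/def2-SVP in the gas phase. Below it stands a reaction energy of -45.4 kcal/mol in electronic energy between the separate, relaxed molecules of the two sides at ωB97X-D/def2-SVP//B3LYP-D3(BJ)/def2-SVP in the gas phase. The remaining line is a reaction energy of -40.3 kcal/mol in electronic energy between the separate, relaxed molecules of the two sides at ωB97X-D/def2-TZVP//B3LYP-D3(BJ)/def2-SVP in the gas phase.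

Now the differences in the barrier against the geometry's own level, in the same order. Going from B3LYP-D3(BJ)/def2-SVP to B3LYP-D3(BJ)/6-31G(d)//B3LYP-D3(BJ)/def2-SVP, in electronic energy in the gas phase, lowers the barrier, counted from the separated molecules, by 2.3 kcal/mol. Going from B3LYP-D3(BJ)/def2-SVP to ωB97M-V/def2-TZVP//B3LYP-D3(BJ)/def2-SVP, in electronic energy in the gas phase, raises the barrier, counted from the separated molecules, by 6.1 kcal/mol. Going from B3LYP-D3(BJ)/def2-SVP to ωB97X-D/def2-SVP//B3LYP-D3(BJ)/def2-SVP, in electronic energy in the gas phase, raises the barrier, counted from the separated molecules, by 4.8 kcal/mol. Going from B3LYP-D3(BJ)/def2-SVP to ωB97X-D/def2-TZVP//B3LYP-D3(BJ)/def2-SVP, in electronic energy in the gas phase, raises the barrier, counted from the separated molecules, by 8.4 kcal/mol.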